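The structure to be read is `[n:4]1nc(C(NCCC)=O)c(c2cc[cH:8][c:10](-[c:2]3[c:3]([O:1]C)ccc([cH:6]3)C)[c:9]21)N`. Take it from the free end of the propyl chain. That chain sits on the nitrogen of a secondary amide, and the amide carbonyl carbon is bonded to a six-membered ring holding two adjacent nitrogens, of which N4 is the one further from the amide. On the other side of the amide-bearing carbon, a ring carbon carries an amino group. N4 is bonded to C9, a fusion atom shared with a benzene ring. From C9 the walk steps to its neighbour C10, and C10 is bonded to C2 of a second benzene ring, which also carries a methyl group. The bond C10-C2 is the moving part. How high is the barrier to turning about it? The motion is a rotation about the bond between two aromatic rings, through the plane. Of the four atoms beside the axis, C8 bears a hydrogen, C9 belongs to a fused ring, C6 bears a hydrogen and C3 bears a methoxy group. The origin of the coordinates and energies is a neural network potential, OrbMol v2.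

The forecaster read C10-C2 as the axis of a singly ortho-substituted biaryl with an added peri feature, as ring nitrogen N4 on C9 sat near the bond. In the flat form the forecaster pictured O1 pressed against H8 on C8, and H6 on C6 turned towards C9 and the lone pair of N4, a contact judged mild and even slightly attractive, as a hydrogen meeting a nitrogen lone pair cost far less than one meeting a peri carbon-hydrogen. The oxygen contact also seemed softer than a methyl clash, for oxygen was small, the methoxy methyl could stay in its ring plane pointing away from the bond, and a weak attraction between O1 and H8 offset a little of the repulsion. This passage looked the favourable one, as the alternative brought O1 against the lone pair of N4. The forecaster therefore placed the cost mainly in these short contacts, relieved by splayed angles at C10 and C2 and accompanied by some regained conjugation, and set the barrier above plain biphenyl but well below doubly ortho-substituted systems. The amide and amino groups were taken as remote spectators. At the start the forecaster pictured the rings as substantially twisted, the ortho methoxy and the crowded fused side outweighing conjugation without forcing perpendicularity.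

The twist about C10-C2 moves from about 60° through 0° at the saddle to about 60°. At the saddle point C9 faces C6 and C8 faces C3. The torsion angle C9-C10-C2-C3 is 180° at the saddle point. Where C9 passes C6, N4···H6 closes to 1.96 Å at the saddle point. At the transition state, where C8 meets C3, H8···O1 is down to 1.89 Å. C10-C2 passes from 1.49 Å in the first minimum to 1.51 Å at the transition state and to 1.49 Å in the second minimum. The angle C8-C10-C2 stays at 120° throughout. Numbers mean gas-phase electronic energy, counted from the first minimum, if nothing else is said. The calculation locates a saddle point 10.5 kcal/mol above the start in electronic energy and gives a free energy barrier of 11.1 kcal/mol at 298 K (low modes treated after Grimme). A single starting conformer lies behind the barrier. The guess for the barrier in electronic energy, 7.0 kcal/mol, lay 3.5 kcal/mol too low. For the twist at the start the guess stood at 57°, about 3° too narrow. The potential approximates ωB97M-V/def2-TZVPD. The end lies at 0.0 kcal/mol in electronic energy against the start, which counts as level. In free energy at 298 K the end lies at -0.1 kcal/mol against the start. A second flat form, C9 beside C3, was left out.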